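As drawn, the two partners are the diene `C=C[CH:8]=C` and the amide `C[C:2]([NH2:7])=O`. The reacting carbon of the diene, C8, is an inner carbon of the chain: it carries a vinyl group, a terminal methylene group through a double bond, and the hydrogen H8. The reacting carbon of the amide, C2, carries a methyl group, the carbonyl oxygen and the amino nitrogen N7. The labelled equation is `C=C[CH:8]=C.C[C:2](=O)[NH2:7]>>C=C[C:8](=C)[C:2](C)=O.[NH3:7]`. Four bonds change. C2-C8 forms and N7-H8 forms, while C8-H8 breaks and C2-N7 breaks. The products are the dienyl ketone `C=C[C:8](=C)[C:2](C)=O` and ammonia, and the reacting atoms C2, C8, H8 and N7 make up a ring of four atoms at the transition state.

From these structures alone a forecaster reasoned as follows. It argued that neither partner is set up for the exchange. The hydrogen on the trigonal carbon was thought to be hardly acidic, and the forecaster judged that the diene offers no lone pair to push into the carbonyl carbon. The forecaster reasoned that donation from the nitrogen lone pair deactivates the carbonyl carbon, and it thought the amino group a poor leaving group until it receives a proton. With all four changes confined to a small ring, a very high barrier was expected. On timing, the forecaster pictured the carbon-carbon contact developing at the outset, and it reasoned that only then would the hydrogen become acidic enough to migrate to nitrogen while the amide bond lets go. The saddle point should therefore lie late. The path was expected to run in two stages, a bonding stage and then a stage of hydrogen shift and departure of the leaving group.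

Two conventions are needed for following the computed path: energies are given in electronic energy at B3LYP-D3(BJ)/def2-SVP in the gas phase, unless something else is named, and a barrier is counted from the complex of the two partners, and charges are IAO charges and bond orders are Wiberg bond orders in the IAO basis.

The place to look near the reactant end is the hydrogen H8 and its two possible partners, beside the gap between the two carbons: at 26% of the stretch of the path in which the bonds change the electronic energy at B3LYP-D3(BJ)/def2-SVP in the gas phase is 51.5 kcal/mol above the complex of the two partners, with C2-C8 at 2.28 Å (bond order 0.08), N7-H8 at 1.60 Å (0.09), C8-H8 at 1.07 Å (0.77), C2-N7 at 1.55 Å (0.91). For the two bonds to this hydrogen the calculation is explicit: along the path C8-H8 and N7-H8 change together. Regarding the sequence of carbon-carbon bonding and hydrogen release, the blind forecast that C2-C8 would change before C8-H8 along the path has the bond orders leaning against it: they put C8-H8 ahead, though not by enough on every measure for a firm call.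

Where does the top of the profile lie? The transition state comes at 38% of the stretch of the path in which the bonds change. On its position, the blind forecast that the transition state would be late does not hold: judged by how far the bond changes have come, the transition state is central. The climb to this saddle point appears as a barrier in electronic energy above the complex of the two partners at B3LYP-D3(BJ)/def2-SVP in the gas phase that comes to 76.7 kcal/mol. A single-point refinement on the same geometry yields a barrier in electronic energy above the complex of the two partners at ωB97M-V/def2-TZVP//B3LYP-D3(BJ)/def2-SVP in the gas phase that comes to 80.1 kcal/mol. As to the height, the blind forecast of 70.0 kcal/mol for the barrier in electronic energy above the complex of the two partners at B3LYP-D3(BJ)/def2-SVP in the gas phase came out 6.7 kcal/mol too low.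

Beyond the saddle point the atoms of interest are the heavy ones, namely C2 with its incoming carbon C8 and its departing nitrogen N7. Toward the product end, at 75% of the stretch of the path in which the bonds change the electronic energy at B3LYP-D3(BJ)/def2-SVP in the gas phase is 43.9 kcal/mol above the complex of the two partners, with C2-C8 at 1.78 Å (bond order 0.81), N7-H8 at 1.02 Å (0.91), C8-H8 at 2.42 Å (0.01), C2-N7 at 1.88 Å (0.39). The blind forecast that the path would run in two stages does not hold: the path has a single stage.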